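`CC[N+:8](=[CH2:1])[O-:4].CCOC[C:7]#[CH:3]>>CCOC[C:7]1=[CH:3][CH2:1][N:8](CC)[O:4]1`

`CC[N+:8](=[CH2:1])[O-:4].COCC[C:7]#[CH:3]>>CC[N:8]1[CH2:1][CH:3]=[C:7](CCOC)[O:4]1`

One class holds both reactions shown: taken from left to right as drawn, either one is a 1,3-dipolar cycloaddition of a nitrone to an alkyne.

Both the ethoxy member and the methoxymethyl member start from the same left-hand molecule, a nitrone in which N8 carries an ethyl group, O4 and a double bond to the methylene carbon C1; N8 bears a positive and O4 a negative formal charge. The second molecule on the left-hand side of each member is a terminal alkyne with the triple bond C3-C7, a hydrogen on C3 and the substituent on C7. The right-hand side of each member holds one molecule, a ring of five atoms in the sequence C1, C3, C7, O4, N8, and it carries no formal charges. This side has two bonds that the left-hand side lacks: C1-C3 and O4-C7. C1-N8 drops to a single bond, and C3-C7 is a double bond on the right-hand side. The changed group stands on the methylene carbon bonded to C7: an ethoxy group in the ethoxy member, a methoxymethyl group in the methoxymethyl member. On each side of each reaction it lies one carbon away from C7, an atom whose bonds change.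

For both members the reaction energy is taken between the separate, relaxed molecules of the two sides, right-hand side less left-hand side; reaction energies are ranked with their signs, the more negative being the lower, and not ranked at 1.0 kcal/mol or less apart; the level B3LYP-D3(BJ)/def2-SVP and the gas phase are common to the four reaction energies; the structures of reactants and products were optimised once, at B3LYP-D3(BJ)/def2-SVP, and their harmonic frequencies come from that level too; each free energy is that of ideal gases at 1 atm and 298.15 K; both reactions join two molecules into one; the entropy lost with the free motion of two molecules enters only the free energy, with a plus sign.

In electronic energy the ethoxy member shows a reaction energy of -51.5 kcal/mol, the methoxymethyl member one of -50.8 kcal/mol; the two differ by 0.7 kcal/mol: too close to call.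

The ethoxy member has a reaction energy of -34.5 kcal/mol in free energy, the methoxymethyl member one of -33.4 kcal/mol, so that the ethoxy member lies 1.1 kcal/mol lower.

The methoxymethyl member's reaction energy less the ethoxy member's equals the energy of an exchange on paper, in which the methoxymethyl member's reaction runs forwards and the ethoxy member's backwards.

The ethoxy member's reaction energy shifts by +17.0 kcal/mol between electronic energy and free energy; the methoxymethyl member's shifts by +17.4 kcal/mol; the difference was +0.7 kcal/mol and becomes +1.1 kcal/mol: a change of 0.4 kcal/mol.

In this class, where 299 pairs of 305 reactions are counted, signs aside, the median is 16.8 kcal/mol for a reaction energy's shift and 0.5 kcal/mol for a difference's change, and 1.1 kcal/mol bounds the change in eight pairs out of ten; a lower member can be named in electronic energy in 191 pairs: in free energy the same member is lower in 175, the other in none, and the call is too close in 16; this pair was itself counted.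

If a further pair from the class is to be judged, take the difference as it stands in electronic energy and use that value in free energy: eight pairs out of ten stay within 1.1 kcal/mol; the ranking is kept in 175 of 191 ranked pairs; one reaction energy alone shifts by 16.8 kcal/mol in the median, at least double the 0.5 kcal/mol of a difference; agreement between the two settings is counted; the accuracy of the harmonic treatment is a separate matter.

For this pair the rule is off by 0.4 kcal/mol, a miss within the 1.1 kcal/mol that covers eight pairs in ten; no ranking can be given in electronic energy; in free energy the ethoxy member is the lower.

How often such an estimate holds was counted on some computed cases of the class; for further cases it may hold less often.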